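A: Both reactions start from the same six-membered lactone skeleton with a phenyl group on the ring, and both end in carbon dioxide and a diene. With the atoms labelled, the step for the trifluoromethyl member is `O=[C:7]1[CH2:4][C:2](C(F)(F)F)=[C:6](c2ccccc2)[CH2:9][O:1]1>>O=[C:7]=[O:1].FC(F)(F)[C:2](=[CH2:4])[C:6](c1ccccc1)=[CH2:9]`, and for the oxazol-2-yl member it is `O=[C:7]1[CH2:4][C:2](c2ncco2)=[C:6](c2ccccc2)[CH2:9][O:1]1>>O=[C:7]=[O:1].c1ccc([C:6]([C:2](c2ncco2)=[CH2:4])=[CH2:9])cc1`.

B: Which bonds change in each?

A: C4-C7 and C9-O1 break. C4-C2 and C6-C9 each rise to a double bond, O1-C7 gains double-bond character, and C2-C6 drops to a single bond.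

B: And what differs?

A: One group, on C2. The first reactant, `O=[C:7]1[CH2:4][C:2](C(F)(F)F)=[C:6](c2ccccc2)[CH2:9][O:1]1`, carries trifluoromethyl there, and the second, `O=[C:7]1[CH2:4][C:2](c2ncco2)=[C:6](c2ccccc2)[CH2:9][O:1]1`, carries oxazol-2-yl. C2 is bonded to C4, the carbon whose bond to C7 breaks.

B: Then what happens to the barrier? And what happens at the bond beside the group, and at the one across the ring?

A: For the energies, the level is ωB97M-V/def2-TZVP//B3LYP-D3(BJ)/def2-SVP in the gas phase and the energies are given in electronic energy, unless something else is named; a barrier is counted from the reactant at its lowest located minimum. In the calculation, going from the trifluoromethyl member to the oxazol-2-yl member lowers the barrier in electronic energy above the reactant at its lowest located minimum at ωB97M-V/def2-TZVP//B3LYP-D3(BJ)/def2-SVP in the gas phase by 1.1 kcal/mol, from 49.7 kcal/mol to 48.6 kcal/mol.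

B: Now the saddle points. Which has come further, C4-C7 beside the group or C9-O1 across the ring?

A: Charges are IAO charges and bond orders are Wiberg bond orders in the IAO basis, at B3LYP-D3(BJ)/def2-SVP. At the transition state of the trifluoromethyl member, C9-O1 is further along than C4-C7, and C9-O1 is further along than C4-C7 at the transition state of the oxazol-2-yl member. Along the path, the transition state is central in both members.

B: How evenly do the two bonds change?

A: The synchronicity at the transition state of the oxazol-2-yl member, 0.63, is smaller than that at the transition state of the trifluoromethyl member, 0.75. Beside that, the two members are about the same in the mean share of their change in bond order that the two breaking bonds have made, the charge on C4 and the charge on C7, all at the transition state.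

B: What sits on the two ends of C9-O1?

A: At the oxygen end, the charge on O1 at the transition state of the oxazol-2-yl member, -0.44 e, is more negative than that at the transition state of the trifluoromethyl member, -0.41 e. At the carbon end, the optimised structures carry a charge of -0.09 e on C9 at the transition state of the trifluoromethyl member and a charge of -0.11 e on C9 at the transition state of the oxazol-2-yl member.

B: Where does the step end?

A: Once the fragments have separated and relaxed, the reaction energy in electronic energy between the separate, relaxed molecules of the two sides at ωB97M-V/def2-TZVP//B3LYP-D3(BJ)/def2-SVP in the gas phase for the trifluoromethyl member, 1.4 kcal/mol, is lower than that for the oxazol-2-yl member, 2.9 kcal/mol.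

B: And the barriers taken from the geometry optimisation itself?

A: There the calculation has it that the barrier in electronic energy above the reactant at its lowest located minimum at B3LYP-D3(BJ)/def2-SVP in the gas phase for the trifluoromethyl member, 44.1 kcal/mol, is higher than that for the oxazol-2-yl member, 42.1 kcal/mol.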